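`CC[C:3](=[O:6])/[CH:5]=[C:8](/C)[O:1][C:4](=O)CC`

A: An ethyl group sits on C3, which also carries the carbonyl oxygen O6, and a methyl group sits on C8, which carries O1. C5 links C3 and C8 and bears a hydrogen. O1 holds the propionyl group through its carbonyl carbon C4. The step as drawn is `CC[C:3](=[O:6])/[CH:5]=[C:8](/C)[O:1][C:4](=O)CC>>CC/[C:3]([O:6][C:4](=O)CC)=[CH:5]/[C:8](C)=[O:1]`.

B: Which bonds have to change?

A: O6-C4 forms and O1-C4 breaks. C3-C5 rises to a double bond, C8-O1 rises to a double bond, O6-C3 drops to a single bond and C5-C8 drops to a single bond. As drawn, from left to right, this step is a 1,5-shift of an acyl group between the two oxygens of an enol ester of a 1,3-dicarbonyl compound.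

B: What would one expect of the climb from the structures alone?

A: The forecaster reasoned that O6 would act as the nucleophile toward the ester carbon C4. It thought conjugation with the enol ester would make that oxygen reasonably electron rich. It judged C4 to be an ordinary aliphatic ester carbon. The forecaster expected charge separation to build at the saddle point with no solvent to stabilize it.

B: And the two ends of the step?

A: The forecaster reasoned that moving ethyl from the ketone carbon to the enol carbon and methyl the other way would change very little. It expected the product to be slightly above the reactant, with the ethyl group gaining a little less stabilization on the enol carbon.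

B: So what does the calculation give?

A: Unless something else is named, barriers are counted from the reactant at its lowest located minimum and given in electronic energy, in the gas phase, at ωB97M-V/def2-TZVP//B3LYP-D3(BJ)/def2-SVP. The saddle point comes with a barrier of 15.0 kcal/mol above the reactant at its lowest located minimum, in electronic energy at ωB97M-V/def2-TZVP//B3LYP-D3(BJ)/def2-SVP in the gas phase. The blind forecast of 25.0 kcal/mol for the barrier in electronic energy above the reactant at its lowest located minimum at ωB97M-V/def2-TZVP//B3LYP-D3(BJ)/def2-SVP in the gas phase proved 10.0 kcal/mol too high.

B: That is the bare electronic energy. What do the other kinds of energy give?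

A: Zero-point energy is the vibrational energy a molecule keeps even in its lowest vibrational state. With that term the saddle point has a barrier of 14.7 kcal/mol above the reactant at its lowest located minimum, in electronic energy with zero-point energy at ωB97M-V/def2-TZVP//B3LYP-D3(BJ)/def2-SVP in the gas phase. Enthalpy brings a barrier of 14.2 kcal/mol above the reactant at its lowest located minimum, in enthalpy at ωB97M-V/def2-TZVP//B3LYP-D3(BJ)/def2-SVP in the gas phase.

B: And free energy?

A: Free energy comes to a barrier of 15.5 kcal/mol above the reactant at its lowest located minimum, in free energy (harmonic, 1 atm) at ωB97M-V/def2-TZVP//B3LYP-D3(BJ)/def2-SVP in the gas phase. The low-mode treatment at the other standard state gives a barrier of 15.2 kcal/mol above the reactant at its lowest located minimum, in free energy (low modes after Grimme, 1 M) at ωB97M-V/def2-TZVP//B3LYP-D3(BJ)/def2-SVP in the gas phase.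

B: Now the same geometries at other levels.

A: Keeping the structures of the saddle point and of the minima on both sides as B3LYP-D3(BJ)/def2-SVP gave them, the barrier in electronic energy above the reactant at its lowest located minimum in the gas phase is 13.2 kcal/mol at B3LYP-D3(BJ)/def2-SVP, 12.5 kcal/mol at B3LYP-D3(BJ)/6-31G(d), 12.8 kcal/mol at B3LYP-D3(BJ)/def2-TZVP, 15.6 kcal/mol at ωB97X-D/def2-TZVP and 15.0 kcal/mol at ωB97M-V/def2-TZVP.

B: And the continuum media?

A: The barrier, counted from the reactant at its lowest located minimum, moves by 0.3 kcal/mol on the way from the gas phase into the SMD (solvation model based on density) continuum model of acetonitrile, at B3LYP-D3(BJ)/def2-SVP, in electronic energy: the two values count as about the same. The barrier, counted from the reactant at its lowest located minimum, moves by 0.1 kcal/mol on the way from the gas phase into the SMD (solvation model based on density) continuum model of toluene, at B3LYP-D3(BJ)/def2-SVP, in electronic energy: the two values count as about the same.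

B: Where does the step lead?

A: The path ends with a reaction energy of -0.8 kcal/mol between the minima at the two ends of the path, in electronic energy at ωB97M-V/def2-TZVP//B3LYP-D3(BJ)/def2-SVP in the gas phase. The blind forecast of 0.5 kcal/mol for the reaction energy in electronic energy between the reactant and the product, each at its lowest located minimum at ωB97M-V/def2-TZVP//B3LYP-D3(BJ)/def2-SVP in the gas phase proved exactly right, which counts as a hit.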